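Study notes on one saddle point and the many numbers it carries. As drawn: `COC(=O)[CH:5]=[N+:1]=[N-:3].C[C:2]#[C:4]c1ccco1>>COC(=O)[C@H:5]1[N:1]=[N:3][C:2](C)=[C:4]1c1ccco1`. In `COC(=O)[CH:5]=[N+:1]=[N-:3]`, C5 carries the ester group and one hydrogen, and it is joined to N1, which is joined to the terminal N3. In `C[C:2]#[C:4]c1ccco1`, the triple bond C4-C2 has a methyl group on C2 and a furan ring on C4. Two bonds form, C5-C4 and N3-C2. The ring of the product has five atoms: C5, N1, N3, C2 and C4. C5-N1 drops to a single bond, and C4-C2, triple as drawn, is a double bond in the product.

The step drawn here, read from left to right, is a 1,3-dipolar cycloaddition of a diazo compound to an alkyne.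

The transition state here is the one with the ester carbonyl group s-trans to the C5-N1 double bond. The forecaster reasoned that the ester group would lower the frontier orbitals of the dipole. It expected the furan ring to raise the electron density at C4. An internal alkyne should cost something extra at the forming bonds. The conjugation of the furan ring with the alkyne should be partly given up at the transition state. The forecaster thought the s-trans form would lie a little above the alternative. For the end of the path, the forecaster reasoned that pi bonds would be traded for two new sigma bonds. It expected the product to lie below the separated molecules. Lost conjugation between furan and alkyne and eclipsing substituents in the new ring should trim that release of energy.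

Now the height of the climb. What follows is electronic energy at ωB97M-V/def2-TZVP on geometries from B3LYP-D3(BJ)/def2-SVP in the gas phase, with each barrier counted from the separated molecules, wherever nothing else is named. The saddle point stands at a barrier of 19.8 kcal/mol in electronic energy above the separated molecules at ωB97M-V/def2-TZVP//B3LYP-D3(BJ)/def2-SVP in the gas phase. The blind forecast of 17.0 kcal/mol for the barrier in electronic energy above the separated molecules at ωB97M-V/def2-TZVP//B3LYP-D3(BJ)/def2-SVP in the gas phase proved 2.8 kcal/mol too low.

Now up the ladder of energy kinds. Next comes a barrier of 20.6 kcal/mol in electronic energy with zero-point energy above the separated molecules at ωB97M-V/def2-TZVP//B3LYP-D3(BJ)/def2-SVP in the gas phase. At B3LYP-D3(BJ)/def2-SVP in the gas phase, electronic energy with zero-point energy in place of electronic energy moves the barrier, counted from the separated molecules, by 0.8 kcal/mol: the two values count as about the same.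

The enthalpy of activation is the difference in enthalpy between the saddle point and the separated molecules at a given temperature, which puts thermal motion and the pressure-volume term on top of the electronic and zero-point energy.

For this kind the calculation has a barrier of 20.3 kcal/mol in enthalpy above the separated molecules at ωB97M-V/def2-TZVP//B3LYP-D3(BJ)/def2-SVP in the gas phase. At B3LYP-D3(BJ)/def2-SVP in the gas phase, enthalpy in place of electronic energy moves the barrier, counted from the separated molecules, by 0.5 kcal/mol: the two values count as about the same.

Free energy is the next rung, and there the saddle point stands at a barrier of 33.7 kcal/mol in free energy (harmonic, 1 atm) above the separated molecules at ωB97M-V/def2-TZVP//B3LYP-D3(BJ)/def2-SVP in the gas phase. At B3LYP-D3(BJ)/def2-SVP in the gas phase, free energy (harmonic, 1 atm) in place of electronic energy raises the barrier, counted from the separated molecules, by 13.9 kcal/mol.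

With the low modes treated separately, the figure is a barrier of 34.6 kcal/mol in free energy (low modes after Grimme, 1 atm) above the separated molecules at ωB97M-V/def2-TZVP//B3LYP-D3(BJ)/def2-SVP in the gas phase. At B3LYP-D3(BJ)/def2-SVP in the gas phase, free energy (low modes after Grimme, 1 atm) in place of electronic energy raises the barrier, counted from the separated molecules, by 14.8 kcal/mol.

Then the standard state. The harmonic treatment now comes to a barrier of 31.8 kcal/mol in free energy (harmonic, 1 M) above the separated molecules at ωB97M-V/def2-TZVP//B3LYP-D3(BJ)/def2-SVP in the gas phase. At B3LYP-D3(BJ)/def2-SVP in the gas phase, free energy (harmonic, 1 M) in place of electronic energy raises the barrier, counted from the separated molecules, by 12.0 kcal/mol. The treatment of the low modes comes to a barrier of 32.7 kcal/mol in free energy (low modes after Grimme, 1 M) above the separated molecules at ωB97M-V/def2-TZVP//B3LYP-D3(BJ)/def2-SVP in the gas phase. At B3LYP-D3(BJ)/def2-SVP in the gas phase, free energy (low modes after Grimme, 1 M) in place of electronic energy raises the barrier, counted from the separated molecules, by 12.9 kcal/mol.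

That leaves where the step leads. The step ends with a reaction energy that comes to -50.2 kcal/mol in electronic energy between the separate, relaxed molecules of the two sides at ωB97M-V/def2-TZVP//B3LYP-D3(BJ)/def2-SVP in the gas phase. The blind forecast of -41.0 kcal/mol for the reaction energy in electronic energy between the separate, relaxed molecules of the two sides at ωB97M-V/def2-TZVP//B3LYP-D3(BJ)/def2-SVP in the gas phase proved 9.2 kcal/mol too high. A second count gives a reaction energy that comes to -43.9 kcal/mol in electronic energy between the minima at the two ends of the path at ωB97M-V/def2-TZVP//B3LYP-D3(BJ)/def2-SVP in the gas phase. A third count gives a reaction energy that comes to -39.6 kcal/mol in electronic energy between the minima at the two ends of the path at B3LYP-D3(BJ)/def2-SVP in the gas phase.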